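Question: for the ring-forming step `F[C:7]([CH:2]=[CH2:4])=[CH2:1].C[N:6]=[O:3]>>C[N:6]1[CH2:4][CH:2]=[C:7](F)[CH2:1][O:3]1`, how high is the barrier, and on which conventions does that number depend?

Read the drawn structures. The diene `[CH2:4]=[CH:2][C:7](=[CH2:1])F` carries a fluorine on C7, an inner carbon that is joined to the methylene end C1 and to C2. The other methylene end is C4. In `C[N:6]=[O:3]` a methyl group sits on N6, which is doubly bonded to O3. C4-N6 forms and C1-O3 forms, so a six-membered ring closes in `C[N:6]1[CH2:4][CH:2]=[C:7](F)[CH2:1][O:3]1`. C2-C7 rises to a double bond, while C1-C7, C2-C4 and N6-O3 drop to single bonds. The reacting atoms form a ring of six atoms at the endo transition state.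

The forecaster reasoned that the weak, polarized nitrogen-oxygen pi bond should make this partner very reactive. It reasoned that the fluorine should deactivate the diene somewhat, and that the endo arrangement should add a further penalty. For the reaction energy the forecaster argued that two new sigma bonds should outweigh the two pi bonds given up, and it thought that lone-pair repulsion in the ring would take something away from the release.

A convention comes before any energy: what follows is electronic energy at ωB97M-V/def2-TZVP on geometries from B3LYP-D3(BJ)/def2-SVP in the gas phase wherever nothing else is named, with each barrier counted from the separated molecules. On that footing the saddle point stands at a barrier of 14.1 kcal/mol in electronic energy above the separated molecules at ωB97M-V/def2-TZVP//B3LYP-D3(BJ)/def2-SVP in the gas phase. The blind forecast of 14.0 kcal/mol for the barrier in electronic energy above the separated molecules at ωB97M-V/def2-TZVP//B3LYP-D3(BJ)/def2-SVP in the gas phase was 0.1 kcal/mol too low, which counts as a hit. The energy change of the whole step is a reaction energy of -33.7 kcal/mol in electronic energy between the separate, relaxed molecules of the two sides at ωB97M-V/def2-TZVP//B3LYP-D3(BJ)/def2-SVP in the gas phase. As to that quantity, the blind forecast of -32.0 kcal/mol for the reaction energy in electronic energy between the separate, relaxed molecules of the two sides at ωB97M-V/def2-TZVP//B3LYP-D3(BJ)/def2-SVP in the gas phase was 1.7 kcal/mol too high, which counts as a hit.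

Now the starting point of the count. Taking the other zero, the calculation finds a barrier of 15.0 kcal/mol in electronic energy above the complex of the two partners at ωB97M-V/def2-TZVP//B3LYP-D3(BJ)/def2-SVP in the gas phase. At the level of the geometries, counted from the complex of the two partners the barrier in electronic energy at B3LYP-D3(BJ)/def2-SVP in the gas phase is 2.1 kcal/mol higher than counted from the separated molecules. One caution: in a basis of this size each partner borrows the other's basis functions once the two are close, which lowers the complex and the transition state by a few kcal/mol against the separated molecules (basis-set superposition).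

Next the level of theory: with the saddle point and the minima on both sides kept as optimised at B3LYP-D3(BJ)/def2-SVP, the barrier in electronic energy above the separated molecules in the gas phase comes to 5.0 kcal/mol at B3LYP-D3(BJ)/def2-SVP, 10.8 kcal/mol at B3LYP/6-31G(d), 8.6 kcal/mol at B3LYP-D3(BJ)/def2-TZVP, 4.3 kcal/mol at PBE0-D3(BJ)/def2-SVP and 14.1 kcal/mol at ωB97M-V/def2-TZVP. Against the geometry's own level each shift can be quoted separately. Set against B3LYP-D3(BJ)/def2-SVP, B3LYP/6-31G(d)//B3LYP-D3(BJ)/def2-SVP raises the barrier, counted from the separated molecules, by 5.8 kcal/mol, both in electronic energy in the gas phase. Set against B3LYP-D3(BJ)/def2-SVP, B3LYP-D3(BJ)/def2-TZVP//B3LYP-D3(BJ)/def2-SVP raises the barrier, counted from the separated molecules, by 3.6 kcal/mol, both in electronic energy in the gas phase. Set against B3LYP-D3(BJ)/def2-SVP, PBE0-D3(BJ)/def2-SVP//B3LYP-D3(BJ)/def2-SVP moves the barrier, counted from the separated molecules, by 0.7 kcal/mol, which counts as about the same, both in electronic energy in the gas phase.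

The medium comes at the end. Going from the gas phase to a conductor-like polarizable continuum model of toluene at B3LYP-D3(BJ)/def2-SVP, in electronic energy, moves the barrier, counted from the separated molecules, by 0.6 kcal/mol, which counts as about the same. Going from the gas phase to the SMD (solvation model based on density) continuum model of toluene at B3LYP-D3(BJ)/def2-SVP, in electronic energy, moves the barrier, counted from the separated molecules, by 0.1 kcal/mol, which counts as about the same. Going from the gas phase to the SMD (solvation model based on density) continuum model of acetonitrile at B3LYP-D3(BJ)/def2-SVP, in electronic energy, moves the barrier, counted from the separated molecules, by 0.1 kcal/mol, which counts as about the same.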